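Start with what sits on the reacting atoms. The molecule `C[C:1](=[O:4])[CH:3]=[C:10]=[O:5]` has a carbonyl carbon, C1, that bears a methyl group and the oxygen O4, and C3 links C1 to the ketene carbon C10, which carries O5. The trifluoromethyl member uses the alkyne `FC(F)(F)[C:6]#[CH:2]`: C2 bears a hydrogen and C6 bears the trifluoromethyl group. The isopropyl member uses the alkyne `CC(C)[C:6]#[CH:2]`, with the isopropyl group on C6 in the same place. The reaction as drawn for the trifluoromethyl member is `C[C:1](=[O:4])[CH:3]=[C:10]=[O:5].FC(F)(F)[C:6]#[CH:2]>>C[c:1]1[o:4][cH:2][c:6](C(F)(F)F)[c:10](=[O:5])[cH:3]1`. Reading across the arrow, O4 bonds to C2 and C10 bonds to C6, and these are the two new bonds. The drawn product ring holds six atoms. The group that varies stands directly on C6, an atom that gains a bond, and the other molecule stays the same in both reactions.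

The forecaster reasoned that the alkyne would have to push electron density toward C10. It expected the isopropyl group to make the alkyne a better partner for that carbon. The forecaster thought that the trifluoromethyl group would pull density out of the triple bond and leave the alkyne a poor donor. It judged that this electronic demand would outweigh everything else in the pair. The forecaster concluded that the isopropyl member would have the lower barrier, and it guessed a definite size for the gap.

Energies are given in electronic energy at ωB97M-V/def2-TZVP//B3LYP-D3(BJ)/def2-SVP in the gas phase, unless something else is named, and a barrier is counted from the separated molecules. The blind forecast that the isopropyl member would have the lower barrier does not hold: the barrier in electronic energy above the separated molecules at ωB97M-V/def2-TZVP//B3LYP-D3(BJ)/def2-SVP in the gas phase for the isopropyl member, 23.6 kcal/mol, is higher than that for the trifluoromethyl member, 21.4 kcal/mol. On the size of the gap, the blind forecast of 3.0 kcal/mol for the gap by which the isopropyl member would lie below the other, both barriers taken in electronic energy above the separated molecules at ωB97M-V/def2-TZVP//B3LYP-D3(BJ)/def2-SVP in the gas phase, came out 5.2 kcal/mol too large. In the calculation, the barrier in electronic energy above the separated molecules at ωB97M-V/def2-TZVP//B3LYP-D3(BJ)/def2-SVP in the gas phase of the isopropyl member lies 2.2 kcal/mol above that of the trifluoromethyl member.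

Now to the transition state of each member. The group sits on C6. The bond to ask about next is C10-C6, the new bond at that atom. C10-C6 at the transition state of the isopropyl member, 2.12 Å, is shorter than that bond at the transition state of the trifluoromethyl member, 2.24 Å. Bond orders are Wiberg bond orders in the IAO basis, at B3LYP-D3(BJ)/def2-SVP. The share of its change in bond order that C10-C6 has made at the transition state of the trifluoromethyl member, 23%, is smaller than that at the transition state of the isopropyl member, 30%.

The other new bond, O4-C2, lies at the opposite end of the alkyne, on the carbon that bears the hydrogen. Its oxygen comes from the carbonyl on C1. O4-C2 at the transition state of the isopropyl member, 2.20 Å, is longer than that bond at the transition state of the trifluoromethyl member, 2.07 Å. The share of its change in bond order that O4-C2 has made at the transition state of the trifluoromethyl member, 23%, is larger than that at the transition state of the isopropyl member, 17%.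

Each member can also be read on its own. At the transition state of the trifluoromethyl member, C10-C6 and O4-C2 are about equally far along. Along the path as a whole, the transition state is early in both members.

At the product end of the step, the reaction energy in electronic energy between the separate, relaxed molecules of the two sides at ωB97M-V/def2-TZVP//B3LYP-D3(BJ)/def2-SVP in the gas phase for the isopropyl member, -56.8 kcal/mol, is higher than that for the trifluoromethyl member, -61.8 kcal/mol. The energies from the geometry optimisation give a second pair of barriers. The barrier in electronic energy above the separated molecules at B3LYP-D3(BJ)/def2-SVP in the gas phase for the isopropyl member, 15.1 kcal/mol, is higher than that for the trifluoromethyl member, 13.8 kcal/mol.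

Does the C10-C6 distance at the transition state go along with the barrier here?

In this pair the lower barrier in electronic energy above the separated molecules at ωB97M-V/def2-TZVP//B3LYP-D3(BJ)/def2-SVP in the gas phase goes with the longer C10-C6 distance at the transition state.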